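Start with what the forecaster could see: the structures, the bonds that change, the level, the medium and the question being asked. It could see no number from the calculation, so you should put yourself in the same position. Here is the step:

`[C@H]1([C@H]2C=C[C@@H]3[C@@H]4[C@H]2[C@H]1C[C@H]4[CH:6]=[CH:8][CH:4]3)CCCCCc1ccc(O)cc1.[CH2:5]=[CH:7]C#N>>c1(ccc(CCCCC[C@@H]2[C@H]3C=C[C@@H]4[C@H]5[C@@H](C[C@@H]2[C@@H]35)[CH:6]=[CH:8][C@@H:4]4[CH2:5][CH:7]C#N)cc1)O`

In kind, the step is an addition of a carbon radical to an alkene with an acceptor group.

What can you read off the drawing? In the substrate, the unpaired electron is drawn on C4, and C6 and C8 are joined by a double bond. In the acrylonitrile, C5 is the methylene end and C7 carries the cyano group. The new bond C4-C5 forms, C5-C7 falls to a single bond, and the product has its radical centre on C7.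

So how high should the barrier be? The forecaster pictured the substrate as an allyl radical spread over C4, C8 and C6. It reasoned that the cyano group would make this alkene a good acceptor and lower the barrier compared with a plain alkene. The forecaster argued that addition would sacrifice the allyl delocalisation, and that this should push the barrier up. It expected only a moderate release of energy, since the new carbon-carbon bond would come with the weaker stabilisation of the radical beside the cyano group. It also expected an entropy penalty from stiffening at the saddle point, and a slight zero-point addition on top of the electronic climb.

And the forming bond? The forecaster reasoned that a stabilised radical adding with moderate energy release should have a transition state somewhat later than a reactive alkyl radical would. It therefore expected C4-C5 to be long there, but not extreme.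

Now turn to the calculation, beginning with one convention: barriers count from the partners' complex, as gas-phase free energy (298 K, 1 atm, low modes treated after Grimme). A neural network potential named OrbMol v2 produced both geometries and energies.

How high is the step, then? The calculation arrives at an 18.1 kcal/mol barrier; the blind forecast of 14.0 kcal/mol for the barrier came out 4.1 kcal/mol too low. The step as a whole comes with a reaction energy of -7.1 kcal/mol between the minima at either end. Only one starting conformer and arrangement of the partners was followed.

Next, set the structures side by side, and begin with the bonds next to the reacting carbons. On the reactant side you have a C5-C7 length of 1.33 Å at the reactant end, C8-C4 measuring 1.38 Å at the path's reactant end and C6-C8 measuring 1.39 Å at the start of the path. The product side has C5-C7 measuring 1.49 Å at the path's end, C8-C4 measuring 1.51 Å at the product end and C6-C8 measuring 1.33 Å at the path's end. There, the new bond stands with C4-C5 at 1.53 Å in the path's last minimum. Between these two pictures, the transition state shows C5-C7 at 1.38 Å in the transition structure, C8-C4 measuring 1.44 Å at the saddle point and C6-C8 measuring 1.35 Å at the saddle point.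

What about the bond that forms? The transition state has C4-C5 measuring 2.15 Å at the saddle; the guess of 2.27 Å for C4-C5 ended up 0.12 Å too long. The potential was built to copy ωB97M-V with def2-TZVPD.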